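`Fc1cc(F)cc(/[CH:1]=[CH:8]\[CH2:3][O:2][C:7]#[N:5])c1>>Fc1cc(F)cc([C@@H:1]([N:5]=[C:7]=[O:2])[CH:8]=[CH2:3])c1`

`CC(C)O/[CH:1]=[CH:8]\[CH2:3][O:2][C:7]#[N:5]>>CC(C)O[C@@H:1]([CH:8]=[CH2:3])[N:5]=[C:7]=[O:2]`

The pair shown is made of two reactions of a single class: from left to right as drawn, a [3,3]-sigmatropic rearrangement of an allylic cyanate or thiocyanate to an isocyanate or isothiocyanate each time.

One change separates the two structures: the group on C1 is 3,5-difluorophenyl in the 3,5-difluorophenyl member and isopropoxy in the isopropoxy member. On the left-hand side of each reaction stands an open chain: C1 is double-bonded to C8, C8 carries the methylene carbon C3, C3 is bonded to O2, and O2 to C7, which is triple-bonded to N5. On the right-hand side stands an isocyanate: N5 is attached to C1, and the carbon chain ends in a terminal alkene. Both members change their bonds between the same labelled atoms. N5-C1 forms, a bond that the left-hand side lacks. O2-C3 breaks. C3-C8 rises to a double bond, and C8-C1 drops to a single bond. C7-O2 rises to a double bond, and N5-C7 drops from a triple to a double bond. The changed group sits directly on C1, an atom whose bonds change, on both sides: on the left C1 is an alkene carbon bearing the group, on the right a saturated carbon bearing the group, N5 and C8. In the isopropoxy member the atom joined to C1 is the oxygen of the group; in the 3,5-difluorophenyl member it is a ring carbon, and the two fluorines stand on other ring carbons, away from C1.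

The same structures, those optimised at B3LYP-D3(BJ)/def2-SVP, are used at both levels; two reaction energies within 1.0 kcal/mol of each other are too close to call; otherwise the more negative one is named as the lower; only the level changes; the reaction energies stay electronic and in the gas phase; both reaction energies are defined alike: the difference between the reactant and the product, each at its lowest located minimum, with the left-hand side subtracted.

At B3LYP-D3(BJ)/def2-SVP the 3,5-difluorophenyl member shows a reaction energy of -28.0 kcal/mol, the isopropoxy member one of -25.0 kcal/mol, so that the 3,5-difluorophenyl member lies 3.0 kcal/mol lower.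

The 3,5-difluorophenyl member has a reaction energy of -25.5 kcal/mol at ωB97M-V/def2-TZVP, the isopropoxy member one of -23.0 kcal/mol, so that the 3,5-difluorophenyl member lies 2.5 kcal/mol lower.

Run the isopropoxy member's reaction forwards and the 3,5-difluorophenyl member's backwards, on paper: the energy of that exchange is the isopropoxy member's reaction energy less the 3,5-difluorophenyl member's.

On going from B3LYP-D3(BJ)/def2-SVP to ωB97M-V/def2-TZVP the reaction energy of the 3,5-difluorophenyl member shifts by +2.5 kcal/mol, the one of the isopropoxy member by +2.0 kcal/mol; the difference reads +3.0 kcal/mol at B3LYP-D3(BJ)/def2-SVP and +2.5 kcal/mol at ωB97M-V/def2-TZVP and so changes by 0.5 kcal/mol.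

For 206 pairs from 148 reactions of the class, the median sizes are 4.2 kcal/mol for the shift of a reaction energy and 0.5 kcal/mol for the change of a difference; in eight pairs out of ten the change stays at 1.3 kcal/mol or less; ranking is possible at B3LYP-D3(BJ)/def2-SVP for 152 pairs: at ωB97M-V/def2-TZVP the ranking comes out the same in 146, opposite in none, too close to call in 6; that count includes this pair.

If the pair is a new one of this class, the difference at ωB97M-V/def2-TZVP can be put equal to the one at B3LYP-D3(BJ)/def2-SVP, a rule that is off by 1.3 kcal/mol or less eight times out of ten; of the 152 ranked pairs the ranking survives in 146; the 0.5 kcal/mol of a difference compares with 4.2 kcal/mol for a reaction energy on its own: at least double; the 1.3 kcal/mol reflects how the differences scatter, not how accurate either level is.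

This pair's own difference changes by 0.5 kcal/mol between the two settings, within the rule's 1.3 kcal/mol; at B3LYP-D3(BJ)/def2-SVP as at ωB97M-V/def2-TZVP, the lower reaction energy belongs to the 3,5-difluorophenyl member.

How often such an estimate holds was counted on some computed cases of the class; for further cases it may hold less often.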